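You ask: how high is the barrier of this step, and how far does the number differ from one level of theory to another?

Start with the bonds in `c1ccc(Oc2cn[c:6]([N:5]=[N+:2]=[N-:4])[n:8]c2)cc1>>c1ccc(Oc2cn[c:6]3[n:5][n:2][n:4][n:8]3c2)cc1`. The new bond is N8-N4, which joins the ring nitrogen N8 to the end nitrogen N4 of the azide group. No bond breaks as drawn. C6-N5 gains double-bond character, and N2-N4 and N2-N5 both lose order, going from double to aromatic as drawn. The product carries a five-membered ring of four nitrogens and one carbon, fused to the six-membered ring of the starting molecule. The phenoxy group stands on the carbon across the ring from C6, and none of these changes touches it. As drawn, from left to right, this step is an azide-tetrazole ring closure.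

The reactant, the saddle point and the product were optimised at B3LYP-D3(BJ)/def2-SVP, and every other level here is a single point on those geometries. That leaves some open questions. How high is the barrier at the level of the geometry? What does each other level give for this one saddle point? And what separates the two sides of the step?

One convention comes in here: unless something else is named, an energy here is an electronic energy at B3LYP-D3(BJ)/def2-SVP in the gas phase, and a barrier is counted from the reactant at its lowest located minimum. For the step itself, the calculation gives a 25.4 kcal/mol barrier in electronic energy above the reactant at its lowest located minimum at B3LYP-D3(BJ)/def2-SVP in the gas phase. Now take the other levels in turn, beginning with the two that use the same basis set as each other. One of them yields a 23.1 kcal/mol barrier in electronic energy above the reactant at its lowest located minimum at B3LYP/6-31G(d)//B3LYP-D3(BJ)/def2-SVP in the gas phase. Its partner yields a 22.5 kcal/mol barrier in electronic energy above the reactant at its lowest located minimum at B3LYP-D3(BJ)/6-31G(d)//B3LYP-D3(BJ)/def2-SVP in the gas phase. With a new name on the functional and a triple-zeta basis set, the next entry is a 24.4 kcal/mol barrier in electronic energy above the reactant at its lowest located minimum at PBE0-D3(BJ)/def2-TZVP//B3LYP-D3(BJ)/def2-SVP in the gas phase. Beside it stands a 24.3 kcal/mol barrier in electronic energy above the reactant at its lowest located minimum at ωB97M-V/def2-TZVP//B3LYP-D3(BJ)/def2-SVP in the gas phase. The last level brings a 25.4 kcal/mol barrier in electronic energy above the reactant at its lowest located minimum at ωB97X-D/6-311+G(d,p)//B3LYP-D3(BJ)/def2-SVP in the gas phase.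

Now the two sides of the step, the open azide and the closed ring. The geometry's own level has a reaction energy of 5.9 kcal/mol in electronic energy between the separate, relaxed molecules of the two sides at B3LYP-D3(BJ)/def2-SVP in the gas phase. In the same order, the next value is a reaction energy of 3.5 kcal/mol in electronic energy between the separate, relaxed molecules of the two sides at B3LYP/6-31G(d)//B3LYP-D3(BJ)/def2-SVP in the gas phase. After it comes a reaction energy of 2.6 kcal/mol in electronic energy between the separate, relaxed molecules of the two sides at B3LYP-D3(BJ)/6-31G(d)//B3LYP-D3(BJ)/def2-SVP in the gas phase. Then there is a reaction energy of 0.3 kcal/mol in electronic energy between the separate, relaxed molecules of the two sides at PBE0-D3(BJ)/def2-TZVP//B3LYP-D3(BJ)/def2-SVP in the gas phase. The next one is a reaction energy of 0.2 kcal/mol in electronic energy between the separate, relaxed molecules of the two sides at ωB97M-V/def2-TZVP//B3LYP-D3(BJ)/def2-SVP in the gas phase. The list closes with a reaction energy of 1.5 kcal/mol in electronic energy between the separate, relaxed molecules of the two sides at ωB97X-D/6-311+G(d,p)//B3LYP-D3(BJ)/def2-SVP in the gas phase.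

Back to the barrier, and how far each level stands from the one that supplied the geometries. Here, in electronic energy in the gas phase, the change from B3LYP-D3(BJ)/def2-SVP to B3LYP/6-31G(d)//B3LYP-D3(BJ)/def2-SVP lowers the barrier, counted from the reactant at its lowest located minimum, by 2.3 kcal/mol. For the next level, in electronic energy in the gas phase, the change from B3LYP-D3(BJ)/def2-SVP to B3LYP-D3(BJ)/6-31G(d)//B3LYP-D3(BJ)/def2-SVP lowers the barrier, counted from the reactant at its lowest located minimum, by 2.9 kcal/mol. Turning to the triple-zeta basis set, in electronic energy in the gas phase, the change from B3LYP-D3(BJ)/def2-SVP to ωB97M-V/def2-TZVP//B3LYP-D3(BJ)/def2-SVP lowers the barrier, counted from the reactant at its lowest located minimum, by 1.1 kcal/mol. And for the last level, in electronic energy in the gas phase, the change from B3LYP-D3(BJ)/def2-SVP to ωB97X-D/6-311+G(d,p)//B3LYP-D3(BJ)/def2-SVP moves the barrier, counted from the reactant at its lowest located minimum, by 0.0 kcal/mol, which counts as about the same.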